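`CC(=O)[N-:9]/[N+:5](C)=[N:8]/C(F)F.Cl[C:3]#[CH:2]>>CC(=O)[N:9]1[N:5](C)[N:8](C(F)F)[C:3](Cl)=[CH:2]1`

`CC(=O)[N-:9]/[N+:5](C)=[N:8]/C(F)F.FC(F)(F)[C:3]#[CH:2]>>CC(=O)[N:9]1[N:5](C)[N:8](C(F)F)[C:3](C(F)(F)F)=[CH:2]1`

The two reactions drawn here belong to one class: read from left to right, each is a 1,3-dipolar cycloaddition of an azimine to an alkyne.

Both reactions start from the same azimine, an open chain of three nitrogen atoms. N9 carries an acetyl group and the formal negative charge, N5 in the middle carries a methyl group and the formal positive charge, and N8, joined to N5 by a double bond, carries a difluoromethyl group. Its partner in each member is a terminal alkyne, with C2 bearing a hydrogen atom and C3 bearing the group that varies. In both the chloro member and the trifluoromethyl member, two bonds form, N8-C3 and N9-C2, and the two ends of the azimine close onto the two alkyne carbons. No bond breaks as drawn: N8-N5 drops to a single bond, and the C3-C2 triple bond becomes a double bond. The one group that differs stands directly on C3, an atom of the new N8-C3 bond: a chlorine atom in the chloro member, a trifluoromethyl group in the trifluoromethyl member. Each product is a neutral ring of five atoms, three nitrogens in a row and two carbons, with a double bond between C3 and C2. In that ring N9 bears the acetyl group, N5 the methyl group, N8 the difluoromethyl group and C2 a hydrogen atom, while C3 bears the chlorine atom of the chloro member or the trifluoromethyl group of the trifluoromethyl member.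

The barriers are told in electronic energy, in the gas phase; both levels are asked on one set of geometries, optimised at B3LYP-D3(BJ)/def2-SVP; at 1.0 kcal/mol or less a gap counts as too close to call; the zero of both barriers is the separated molecules. The chloro member comes to a barrier of 14.6 kcal/mol at M06-2X/def2-TZVP, the trifluoromethyl member to one of 11.5 kcal/mol; between the two lies a gap of 3.1 kcal/mol, the trifluoromethyl member being the lower. The chloro member's barrier stands at 14.2 kcal/mol and the trifluoromethyl member's at 10.8 kcal/mol at ωB97M-V/def2-TZVP: the two lie 3.4 kcal/mol apart, and the trifluoromethyl member has the lower barrier. The barriers move by -0.4 kcal/mol for the chloro member and by -0.7 kcal/mol for the trifluoromethyl member between M06-2X/def2-TZVP and ωB97M-V/def2-TZVP; the gap, the trifluoromethyl member's barrier less the chloro member's, goes from -3.1 kcal/mol to -3.4 kcal/mol: a move of 0.3 kcal/mol. Taking the counted pairs of the class together, 570 pairs of 377 reactions, by size, the median move is 1.0 kcal/mol for a barrier and 0.4 kcal/mol for a gap, and eight gaps of ten move by 0.8 kcal/mol or less; among the 402 pairs with a called gap at M06-2X/def2-TZVP the order is the same at ωB97M-V/def2-TZVP for 358, the other way round for none and too close to call for 44; this pair is one of those counted. As for a further pair of this class, the gap at M06-2X/def2-TZVP carries over to ωB97M-V/def2-TZVP as it is, within 0.8 kcal/mol in eight cases of ten; a barrier by itself moves by 1.0 kcal/mol in the median, at least twice as far as a gap (0.4 kcal/mol); none of these numbers says how accurate either level is. This pair's gap moves by 0.3 kcal/mol, within the 0.8 kcal/mol that eight of ten keep; the order of the two holds, with the trifluoromethyl member the lower at M06-2X/def2-TZVP as at ωB97M-V/def2-TZVP.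

How often such an estimate holds was counted on some computed cases of the class; for further cases it may hold less often.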